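One step lies in front of me: `n1ccc(c2ccc(Cl)cc21)N1CCN(c2cc(C)n[c:6](n2)[Cl:2])CC1.C[S-:3]>>c1(N2CCN(c3c4ccc(cc4ncc3)Cl)CC2)n[c:6](nc(C)c1)[S:3]C.[Cl-:2]`. The forecaster thought of C6 as a good electrophilic site. It reasoned that the two ring nitrogens could carry the negative charge that would build up.

I pause and read the drawing for myself. C6 sits between two ring nitrogens and bears Cl2. The methanethiolate is an anion with its charge on S3. The step is an attack of an anionic nucleophile on a halogen-bearing aromatic carbon. C6-S3 forms and C6-Cl2 breaks.

Back to the forecaster's reasoning. The forecaster judged the piperazinyl nitrogen a strong donor. It judged the methyl group a weak one. It reasoned that both would feed electron density into the pyrimidine. That ring should be less receptive than the parent ring. The thiolate was thought to be soft and only moderately basic. The forecaster concluded that addition would be less than strongly driven. It expected chloride to be a good leaving group. It also expected chloride to hold its charge much better than the thiolate. The forecaster inferred a clearly exothermic step. At the saddle point C6-Cl2 should be stretched beyond its length in the reactant. C6-S3 should stand above its length in the product. The forecaster expected a barrier above that of an unsubstituted ring because of the amino donation.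

Enough reasoning. I turn to the calculation. Behind the energies and geometries stands OrbMol v2, which is a neural network potential. For everything below, numbers mean gas-phase electronic energy, measured from the complex of the two partners, if nothing else is said.

I take the energy of the whole step now. The step comes with a reaction energy of -28.3 kcal/mol, from start to end of the path, where the products remain together as one complex.

How high is the barrier? The calculation returns a barrier of 20.4 kcal/mol, and the blind guess of 12.0 kcal/mol for the barrier proved 8.4 kcal/mol too low. One starting conformer underlies the barrier.

Next I look inside the saddle point. The charges and the Wiberg bond orders were taken from GFN2-xTB. I find C6-S3 with a bond order of 0.28 in the transition structure, beside C6-Cl2 with a bond order of 0.92.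

What about the two partners? The methanethiolate has given up charge at the saddle point, and the substrate has taken up charge at the transition state.

Now the lengths, one bond at a time. I begin with the sulfur side. The product has a C6-S3 distance of 1.76 Å in the path's last minimum. The saddle point has C6-S3 measuring 2.51 Å in the transition state, and the forecast of 2.20 Å for C6-S3 came out 0.31 Å too short.

I move to the chlorine side. The reactant has a C6-Cl2 separation of 1.76 Å at the path's start. The saddle point has C6-Cl2 measuring 1.77 Å in the transition state, and the guess of 2.02 Å for C6-Cl2 was 0.25 Å too long. The potential was trained to match ωB97M-V/def2-TZVPD. To agree with DFT on similar steps, the energy of the saddle point was lowered by three tenths of a kcal/mol.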